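Which bonds have to be made and broken, named by their atom labels, in the step `[CH3:8][CH3:3].N[C:2](N)=[N:9]O>>[CH2:8]=[CH2:3].N[CH:2](N)[NH:9]O`? The bonds that change in this step: a carbon-hydrogen bond forms, a hydrogen-nitrogen bond forms, two carbon-hydrogen bonds break, a carbon-carbon single bond becomes a double bond and a carbon-nitrogen double bond becomes a single bond; the members of its class, steps that start from two molecules, drawn from a public data set and recomputed here, share this pattern. Membership goes by the changing bonds and by which of them share an atom, not by what else the molecules bear; the largest member has 9 non-hydrogen atoms. H8-C2 and H3-N9 have to be made, and C8-H8 and C3-H3 have to be broken. One molecule is ethane: C3 and C8 are joined by a single bond, and each carbon carries three hydrogens, among them H3 on C3 and H8 on C8. The other is hydroxyguanidine: C2 bears two amino groups and is double-bonded to N9, and N9 bears a hydroxyl group and no hydrogen. One hydrogen from each carbon of ethane is taken up by the two atoms of that double bond: carbon C2 receives H8, and nitrogen N9 receives H3. C3-C8 rises to a double bond, and C2-N9 drops to a single bond. At the saddle point the reacting atoms form a ring of six atoms: C2, H8, C8, C3, H3 and N9. One product is ethene. In the other, C2 now bears the former H8 along with its two amino groups, and N9 now bears the former H3 along with its hydroxyl group. In this class two molecules meet at the saddle point; its barriers here are measured from the separated molecules, at B3LYP-D3(BJ)/def2-SVP, gas phase, on that level's own geometries and harmonic frequencies. A barrier with zero-point energy is the electronic barrier plus the change in the energy that vibrations retain at absolute zero. This step's barrier: 63.1 kcal/mol in electronic energy, 59.7 kcal/mol with zero-point energy; the correction is -3.4 kcal/mol. Counted over 43 of the class's steps, the correction has a median of -3.1 kcal/mol; the middle four fifths reach from -3.8 kcal/mol to -2.5 kcal/mol; the step told here lies inside that range. The rule to carry over: electronic barrier less 3.1 kcal/mol gives the barrier with zero-point energy, within 0.7 kcal/mol for at least four in five counted steps. For this step the median correction gives 60.0 kcal/mol, the computed barrier 59.7 kcal/mol: a gap of 0.3 kcal/mol, inside the margin. On the same geometries the more reliable ωB97M-V/def2-TZVP gives this step an electronic barrier of 72.4 kcal/mol.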